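`[H]/N=[C:5](\[O:6]C)[CH:4]=[C:1](C)C`

As drawn, C5 bears the imine nitrogen and the methoxy oxygen O6, C4 bears one hydrogen, and C1 bears two methyl groups: `[H]/N=[C:5](\[O:6]C)[CH:4]=[C:1](C)C>>C[O:6][C:1](C)(C)[CH:4]=[C:5]=N`. Sorted by what happens to the bonds, this step stands with steps that start from one molecule, from two public data sets, recomputed alike, in which likewise a carbon-oxygen bond forms, a carbon-oxygen bond breaks, a carbon-carbon single bond becomes a double bond and a carbon-carbon double bond becomes a single bond. Membership goes by the changing bonds and by which of them share an atom, not by what else the molecule bears; the largest member has 10 non-hydrogen atoms. The reactant is an open-chain methyl imidate, and the product is an isomer of it. C5 is doubly bonded to the nitrogen and singly bonded to C4, while C4 and C1 share the carbon-carbon double bond of the chain. Along that chain two atoms, C5 and C4, lie between O6 and C1. The methoxy group is the one that changes its carbon: C1-O6 forms as a new bond and C5-O6 breaks. In the same step, C1-C4 drops to a single bond and C5-C4 rises to a double bond. The reacting atoms C1, C4, C5 and O6 form a ring of four atoms at the saddle point. The product is a ketenimine: C5 bears two double bonds, one to C4 and one to the nitrogen, and no oxygen, while C1 is a saturated carbon bearing the methoxy group in addition to its two methyl groups. Geometries from B3LYP-D3(BJ)/def2-SVP; on them electronic energies in the gas phase, barriers from the minimum at the reactant end of the path. This step's barrier reads 67.7 kcal/mol at B3LYP/def2-SVP and 66.3 kcal/mol at B3LYP-D3(BJ)/def2-SVP, a move by -1.4 kcal/mol. Its class, 302 steps computed alike, has a median of -0.4 kcal/mol for that change, with eight of ten from -1.1 kcal/mol to +0.2 kcal/mol: this step lies under the lower end of that span. A small median move, -0.4 kcal/mol: the allowance is what to mind; take the barrier at B3LYP/def2-SVP of a next step computed alike and add the median of its class; the barrier at B3LYP-D3(BJ)/def2-SVP should lie within 0.7 kcal/mol of that: of the steps counted, eight of ten or more bear that out. Left as it stands, this step's 67.7 kcal/mol at B3LYP/def2-SVP lies 1.4 kcal/mol from its barrier at B3LYP-D3(BJ)/def2-SVP; the sum with the median, 67.3 kcal/mol, is 1.0 kcal/mol off, outside the allowance. This step is itself among the 302 steps counted.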